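`CN(C)C(=O)[C:7]1=[CH:3][CH:10]=[CH:12][CH2:5][CH2:6]1.Cl[C:9]#[CH:11]`

Two bonds have to be made, H5-C11 and H6-C9, and two have to be broken, H5-C5 and C6-H6, in `CN(C)C(=O)[C:7]1=[CH:3][CH:10]=[CH:12][CH2:5][CH2:6]1.Cl[C:9]#[CH:11]>>CN(C)C(=O)[c:7]1[cH:3][cH:10][cH:12][cH:5][cH:6]1.Cl[CH:9]=[CH2:11]`. As drawn, from left to right, this step is a transfer of two hydrogens from a cyclohexadiene to an alkyne, drawn as one step.

Reading the drawing the way I read any scheme: the starting ring has six carbons and carries the dimethylamide group on C7. C7 is bonded to C6 and to C3. C5 and C6 are neighbours in the ring, and each of them gives up one hydrogen. The partner is a very plain molecule: chlorine on C9, hydrogen on C11, and a triple bond joining the two carbons. H6 leaves C6 and ends on C9, the carbon with the chlorine. H5 leaves C5 and ends on C11. Each alkyne carbon picks up one hydrogen, and the chlorine stays where it was. On the product side C11-C9 is drawn as a double bond, and the ring is drawn as a benzene ring with the dimethylamide group still on C7.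

For what comes next, energies are given in electronic energy at B3LYP-D3(BJ)/def2-SVP in the gas phase and a barrier is counted from the complex of the two partners, unless something else is named. Bond orders are Wiberg bond orders in the IAO basis and charges are IAO charges. The atoms to watch are H5 and H6, each with one carbon it leaves and one carbon it ends on. In the calculation, 1% of the way along the stretch of the path in which the bonds change, the electronic energy at B3LYP-D3(BJ)/def2-SVP in the gas phase lies 15.2 kcal/mol above the complex of the two partners; H5-C11 measures 1.93 Å (bond order 0.05), H6-C9 measures 1.96 Å (0.05), H5-C5 measures 1.10 Å (0.88), C6-H6 measures 1.10 Å (0.89).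

Where on this stretch does the top of the climb lie? As computed, the transition state is reached at 43% of the stretch of the path in which the bonds change. How high is that top? The calculation puts the climb at a barrier of 26.9 kcal/mol above the complex of the two partners, in electronic energy at B3LYP-D3(BJ)/def2-SVP in the gas phase. Beside it stands a barrier of 36.3 kcal/mol above the complex of the two partners, in electronic energy at ωB97M-V/def2-TZVP//B3LYP-D3(BJ)/def2-SVP in the gas phase.

How far have the four bonds moved at that top? At the transition state the four forming and breaking bonds stand, on average, at 31% of their change in bond order; under 40% counts as early and over 60% as late, so it is early; the per cent of the stretch measures something else, the place on the way. Of H6-C9 and H5-C11, which has come further at the transition state? H6-C9 and H5-C11 are about equally far along at the transition state. And of the two bonds on the ring, C6-H6 and H5-C5, which has come further there? C6-H6 and H5-C5 are about equally far along at the transition state. Do C6-H6 and H5-C5 change together along the path, or one after the other? Along the path C6-H6 and H5-C5 change together. Along the path the bonds change in one stage.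

Now look again at H5-C11 and H6-C9, the two new bonds, and at H5-C5 and C6-H6 on the ring. On the computed path, 97% of the way along the stretch of the path in which the bonds change, the electronic energy at B3LYP-D3(BJ)/def2-SVP in the gas phase lies 31.5 kcal/mol below the complex of the two partners; H5-C11 measures 1.09 Å (bond order 0.90), H6-C9 measures 1.07 Å (0.87), H5-C5 measures 1.98 Å (0.04), C6-H6 measures 1.72 Å (0.07).

At 97% of that stretch the path is not yet at its end: the energy there lies 30.3 kcal/mol above the minimum at the product end of the path. The calculation gives a reaction energy of -61.8 kcal/mol between the minima at the two ends of the path, in electronic energy at B3LYP-D3(BJ)/def2-SVP in the gas phase.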